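Nitro member: `C/[N+:1]([CH2-:6])=[CH:7]/C#N.O=[N+]([O-])[CH:9]=[CH2:4]>>C[N:1]1[CH2:6][CH2:4][C@@H:9]([N+](=O)[O-])[C@@H:7]1C#N`. Cyclopropyl member: `C/[N+:1]([CH2-:6])=[CH:7]/C#N.C1CC1[CH:9]=[CH2:4]>>C[N:1]1[CH2:6][CH2:4][C@@H:9](C2CC2)[C@@H:7]1C#N`.

Taken from left to right as drawn, the one reaction is a 1,3-dipolar cycloaddition of an azomethine ylide to an alkene and so is the other.

One change separates the two: the group on C9 is a nitro group in the nitro member and a cyclopropyl group in the cyclopropyl member. Left-hand side, in each member: two molecules. One is the ylide. Its N1 carries a methyl group and a formal plus charge, C6 is a methylene end with a formal minus charge, and C7 bears a cyano group and is double-bonded to the nitrogen. The other is the alkene, with C4 as its methylene end and C9 carrying the changed group. Right-hand side, in each member: one molecule, with a five-membered ring of one nitrogen and four carbons. The ring runs N1, C6, C4, C9, C7 and back to N1, and the ylide's formal charges are gone. For both reactions, two bonds form, C7-C9 and C6-C4. C9-C4 drops to a single bond, and the ylide's carbon-nitrogen double bond is gone, with a single bond left in its place. The changed group sits directly on C9, an atom whose bonds change. On the left C9 is an alkene carbon; on the right it is a ring carbon next to C4 and C7. In the nitro member the group's nitrogen is the atom bonded to C9, and in the cyclopropyl member one carbon of its three-membered ring.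

Right-hand side less left-hand side, taken between the separate, relaxed molecules of the two sides: that is either member's reaction energy; reaction energies are ranked with their signs, the more negative being the lower, and not ranked at 1.0 kcal/mol or less apart; the four reaction energies are electronic energies, computed for the gas phase; the structures of reactants and products were optimised once, at B3LYP-D3(BJ)/def2-SVP, and both levels use them.

At M06-2X/def2-TZVP, -60.9 kcal/mol is computed as the reaction energy of the nitro member, -59.6 kcal/mol as that of the cyclopropyl member: a difference of 1.3 kcal/mol, and the nitro member lies lower.

At ωB97M-V/def2-TZVP the reaction energy of the nitro member is -65.1 kcal/mol and that of the cyclopropyl member -64.1 kcal/mol; the two differ by 1.0 kcal/mol: too close to call.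

The cyclopropyl member's reaction energy less the nitro member's equals the energy of an exchange on paper, in which the cyclopropyl member's reaction runs forwards and the nitro member's backwards.

The step from M06-2X/def2-TZVP to ωB97M-V/def2-TZVP changes the reaction energy of the nitro member by -4.2 kcal/mol and that of the cyclopropyl member by -4.5 kcal/mol; with its sign, the difference is +1.3 kcal/mol before and +1.0 kcal/mol after the change, 0.3 kcal/mol apart.

From 354 reactions of this class 381 pairs were formed and counted: the median sizes are 4.5 kcal/mol for the shift of a reaction energy and 0.3 kcal/mol for the change of a difference; in eight pairs out of ten the change stays at 0.7 kcal/mol or less; ranking is possible at M06-2X/def2-TZVP for 293 pairs: at ωB97M-V/def2-TZVP the ranking comes out the same in 272, opposite in none, too close to call in 21; this pair was itself counted.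

If the pair is a new one of this class, estimate the difference at ωB97M-V/def2-TZVP by the one at M06-2X/def2-TZVP; eight times out of ten the two lie within 0.7 kcal/mol; in 272 of the 293 ranked pairs the lower member stays the same; one reaction energy alone shifts by 4.5 kcal/mol in the median, at least double the 0.3 kcal/mol of a difference; the counts compare one setting with the other and give no verdict on either level.

For this pair the rule is off by 0.3 kcal/mol, a miss within the 0.7 kcal/mol that covers eight pairs in ten; and a ranking is possible at M06-2X/def2-TZVP (the nitro member lower) but not at ωB97M-V/def2-TZVP.

How often such an estimate holds was counted on some computed cases of the class; for further cases it may hold less often.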